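As drawn, `C[C:5](C)=[N+:4]=[N-:1].CCC/[CH:3]=[CH:6]\C>>CCC[C@H:3]1[C:5](C)(C)[N:4]=[N:1][C@H:6]1C` puts two methyl groups on C5, the carbon end of the diazo group, while the alkene carries a propyl group on C3 and a methyl group on C6, cis to each other. As drawn, from left to right, this step is a 1,3-dipolar cycloaddition of a diazo compound to an alkene. C5-C3 and N1-C6 form, while C5-N4 and C3-C6 each drop to a single bond. The product holds a five-membered ring with a nitrogen-nitrogen double bond.

The forecaster reasoned that an alkene bearing only alkyl groups would offer the dipole no low-lying acceptor orbital. It thought that the two methyl groups on C5 would make the carbon end hard to bring onto a cis alkene. The forecaster expected a barrier above that of the unsubstituted parent partners. The forecaster argued that two sigma bonds replacing two weaker pi bonds should make the step strongly exothermic. It expected the step to be somewhat less exothermic than for unsubstituted partners because the dipole would lose its conjugation.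

A barrier depends on where its count begins, and the separated molecules are the first starting point to consider. What follows is electronic energy at ωB97M-V/def2-TZVP on geometries from B3LYP-D3(BJ)/def2-SVP in the gas phase, with each barrier counted from the separated molecules, wherever nothing else is named. The calculation gives a 14.4 kcal/mol barrier at ωB97M-V/def2-TZVP//B3LYP-D3(BJ)/def2-SVP in the gas phase, in electronic energy, above the separated molecules. On the height of this climb, the blind forecast of 23.0 kcal/mol for the barrier in electronic energy above the separated molecules at ωB97M-V/def2-TZVP//B3LYP-D3(BJ)/def2-SVP in the gas phase turned out 8.6 kcal/mol too high.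

The second starting point is the complex that the two partners form, the minimum at the reactant end of the path. From that zero the computed path shows an 18.0 kcal/mol barrier at ωB97M-V/def2-TZVP//B3LYP-D3(BJ)/def2-SVP in the gas phase, in electronic energy, above the complex of the two partners. Counted from the complex of the two partners the barrier in electronic energy at B3LYP-D3(BJ)/def2-SVP in the gas phase is 4.7 kcal/mol higher than counted from the separated molecules. Keep basis-set superposition in mind: with a double-zeta basis, partners that sit close use each other's basis functions, so the complex and the saddle point both come out a few kcal/mol too low relative to the separated molecules.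

The structures can also be kept while the level of theory is varied. One set of structures, the saddle point and the minima on both sides as optimised at B3LYP-D3(BJ)/def2-SVP, gives a barrier in electronic energy above the separated molecules in the gas phase of 11.4 kcal/mol at B3LYP-D3(BJ)/def2-SVP, 19.3 kcal/mol at B3LYP/6-31G(d), 11.2 kcal/mol at PBE0-D3(BJ)/def2-SVP, 16.5 kcal/mol at ωB97X-D/def2-TZVP and 14.4 kcal/mol at ωB97M-V/def2-TZVP. Three comparisons with the level of the geometries can be drawn from this series. In the first, going from B3LYP-D3(BJ)/def2-SVP to B3LYP/6-31G(d)//B3LYP-D3(BJ)/def2-SVP, in electronic energy in the gas phase, raises the barrier, counted from the separated molecules, by 7.9 kcal/mol. In the second, going from B3LYP-D3(BJ)/def2-SVP to PBE0-D3(BJ)/def2-SVP//B3LYP-D3(BJ)/def2-SVP, in electronic energy in the gas phase, moves the barrier, counted from the separated molecules, by 0.2 kcal/mol: the two values count as about the same. In the third, going from B3LYP-D3(BJ)/def2-SVP to ωB97X-D/def2-TZVP//B3LYP-D3(BJ)/def2-SVP, in electronic energy in the gas phase, raises the barrier, counted from the separated molecules, by 5.1 kcal/mol.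

Beyond the saddle point the path leads to the ring `CCC[C@@H]1[C@H](C)N=NC1(C)C`. The step has a -38.9 kcal/mol reaction energy at ωB97M-V/def2-TZVP//B3LYP-D3(BJ)/def2-SVP in the gas phase, in electronic energy, between the minima at the two ends of the path. Its path also shows a -29.9 kcal/mol reaction energy at B3LYP-D3(BJ)/def2-SVP in the gas phase, in electronic energy, between the minima at the two ends of the path. The reaction carries a -42.5 kcal/mol reaction energy at ωB97M-V/def2-TZVP//B3LYP-D3(BJ)/def2-SVP in the gas phase, in electronic energy, between the separate, relaxed molecules of the two sides. The blind forecast of -33.0 kcal/mol for the reaction energy in electronic energy between the separate, relaxed molecules of the two sides at ωB97M-V/def2-TZVP//B3LYP-D3(BJ)/def2-SVP in the gas phase turned out 9.5 kcal/mol too high.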